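`Brc1ccc(/[CH:3]=[S+:6]/[O-:2])cc1.CS[CH:1]=[CH2:9]>>CS[C@@H:1]1[C@@H:3](c2ccc(Br)cc2)[S:6][O:2][CH2:9]1`

`Fc1c(F)c(F)c(/[CH:3]=[S+:6]/[O-:2])c(F)c1F.CS[CH:1]=[CH2:9]>>CS[C@H:1]1[C@H:3](c2c(F)c(F)c(F)c(F)c2F)[S:6][O:2][CH2:9]1`

The two reactions drawn here belong to one class: read from left to right, each is a 1,3-dipolar cycloaddition of a sulfine (a thiocarbonyl oxide) to an alkene.

One change separates the two drawings: the aryl group on C3, a 4-bromophenyl ring in the 4-bromophenyl member and a pentafluorophenyl ring in the pentafluorophenyl member. Everything else in the two sets of reactants is identical. In the 4-bromophenyl member the ring has one bromine, on the carbon opposite the one attached to C3; in the pentafluorophenyl member all five remaining ring carbons carry fluorine. C3 is itself a reacting atom, so the changed group sits directly on an atom that gains a bond.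

Note for later: in each member the sulfine is the three-atom unit C3, S6, O2. C3 carries one hydrogen and the aryl group and is double-bonded to S6; S6 has a formal positive charge, and O2, bonded to S6, a formal negative one. The partner in both is the same alkene, C1 double-bonded to C9: C1 has the methylthio group and one hydrogen, and C9 is a methylene end.

Two bonds form, the same two in both members: C3-C1 and O2-C9. No bond breaks as drawn. C3-S6 drops to a single bond, and so does C1-C9.

Each product is a ring of five atoms, running C1, C3, S6, O2, C9 and back to C1. The methylthio group stays on C1 and the aryl group on C3, so the two ring substituents stand on neighbouring carbons.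

Both levels use one set of geometries, optimised at B3LYP-D3(BJ)/def2-SVP; both members' barriers are counted from the separated molecules; every barrier below is an electronic energy in the gas phase; no lower barrier is named where the two lie within 1.0 kcal/mol. Each member's transition state is the exo one; the endo paths are not compared here. At B3LYP-D3(BJ)/def2-SVP the calculation gives 9.3 kcal/mol for the 4-bromophenyl member and 11.0 kcal/mol for the pentafluorophenyl member; between the two lies a gap of 1.7 kcal/mol, the 4-bromophenyl member being the lower. At B3LYP-D3(BJ)/def2-TZVP, the 4-bromophenyl member has a barrier of 18.5 kcal/mol and the pentafluorophenyl member one of 20.1 kcal/mol: the 4-bromophenyl member has the lower barrier, by 1.6 kcal/mol. Going from B3LYP-D3(BJ)/def2-SVP to B3LYP-D3(BJ)/def2-TZVP, the barrier of the 4-bromophenyl member moves by +9.2 kcal/mol, that of the pentafluorophenyl member by +9.1 kcal/mol; with its sign, as the pentafluorophenyl member's barrier less the 4-bromophenyl member's, the gap reads +1.7 kcal/mol and then +1.6 kcal/mol: a move of 0.1 kcal/mol. With 436 pairs of 356 reactions of this class counted, a barrier's move has a median size of 9.1 kcal/mol, a gap's move one of 0.9 kcal/mol, and eight of ten gaps move by no more than 1.5 kcal/mol; the order that is called at B3LYP-D3(BJ)/def2-SVP, in 297 pairs, stands at B3LYP-D3(BJ)/def2-TZVP in 243, is turned round in none and is too close to call in 54; this pair is among those counted. When a further pair of the class is taken up, the gap at B3LYP-D3(BJ)/def2-TZVP is estimated as the gap at B3LYP-D3(BJ)/def2-SVP, plus or minus 1.5 kcal/mol in eight cases of ten; a single barrier is another matter: its median move, 9.1 kcal/mol, is at least twice the gap's, 0.9 kcal/mol; none of these numbers says how accurate either level is. The gap of this pair moves by 0.1 kcal/mol, which lies within the 1.5 kcal/mol that covers eight cases of ten; the pair's order holds: the 4-bromophenyl member has the lower barrier at B3LYP-D3(BJ)/def2-SVP and at B3LYP-D3(BJ)/def2-TZVP.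

How often such an estimate holds was counted on some computed cases of the class; for further cases it may hold less often.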